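`O=[S@:5]1[O:1][CH2:2][CH:9]=[CH:7][C@@H:3]1c1ccc(Cl)cc1>>O=[S:5]=[O:1].Clc1ccc(/[CH:3]=[CH:7]/[CH:9]=[CH2:2])cc1`

`COC[C@@H:3]1[CH:7]=[CH:9][CH2:2][O:1][S@:5]1=O>>COC/[CH:3]=[CH:7]/[CH:9]=[CH2:2].O=[S:5]=[O:1]`

One class holds both reactions shown: taken from left to right as drawn, either one is a retro-hetero-Diels-Alder loss of sulfur dioxide from a sultine to a diene.

One group separates the two: the 4-chlorophenyl member carries a 4-chlorophenyl group on C3, and the methoxymethyl member carries a methoxymethyl group there. Left-hand side, for either member: a single molecule, with a ring of six atoms running S5, O1, C2, C9, C7, C3 and back to S5. The ring's carbon-carbon double bond lies between C7 and C9, and S5 bears a doubly bonded oxygen outside the ring. Right-hand side: two molecules, sulfur dioxide holding S5 and O1, and an open-chain diene running C3, C7, C9, C2.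

Both members make the same bond changes. C3-S5 breaks and C2-O1 breaks. C3-C7 rises to a double bond, C9-C2 rises to a double bond, and O1-S5 rises to a double bond. C7-C9 drops to a single bond.

The changed group sits directly on C3, an atom whose bonds change, on both sides of the arrow: on the left on the ring carbon bonded to S5, on the right on one end of the diene, with C2 as the bare methylene end. In the 4-chlorophenyl member the chlorine stands on the aryl carbon opposite the attachment to C3. In the methoxymethyl member a methylene carbon links C3 to the ether oxygen.

Either member's reaction energy is a difference between the separate, relaxed molecules of the two sides: right-hand side less left-hand side; only the level changes; the reaction energies stay electronic and in the gas phase; the structures of reactants and products were optimised once, at B3LYP-D3(BJ)/def2-SVP, and both levels use them; lower means further towards the negative; at 1.0 kcal/mol or less apart, two reaction energies are too close to call.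

The 4-chlorophenyl member has a reaction energy of 11.4 kcal/mol at B3LYP-D3(BJ)/def2-SVP, the methoxymethyl member one of 15.2 kcal/mol; the difference comes to 3.8 kcal/mol, and the lower value belongs to the 4-chlorophenyl member.

At B3LYP-D3(BJ)/def2-TZVP, 0.3 kcal/mol is computed as the reaction energy of the 4-chlorophenyl member, 3.9 kcal/mol as that of the methoxymethyl member; the two differ by 3.6 kcal/mol, with the 4-chlorophenyl member the lower.

The methoxymethyl member's reaction energy less the 4-chlorophenyl member's equals the energy of an exchange on paper, in which the methoxymethyl member's reaction runs forwards and the 4-chlorophenyl member's backwards.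

Putting B3LYP-D3(BJ)/def2-TZVP in place of B3LYP-D3(BJ)/def2-SVP shifts the 4-chlorophenyl member's reaction energy by -11.1 kcal/mol and the methoxymethyl member's by -11.3 kcal/mol; with its sign, the difference is +3.8 kcal/mol before and +3.6 kcal/mol after the change, 0.2 kcal/mol apart.

In this class, where 240 pairs of 221 reactions are counted, a pair's difference changes by a median of 0.2 kcal/mol, against 10.9 kcal/mol for a reaction energy alone, both as sizes; in eight pairs out of ten the change is 0.6 kcal/mol or less; a lower member is named at B3LYP-D3(BJ)/def2-SVP in 132 pairs; at B3LYP-D3(BJ)/def2-TZVP that member stays lower in 117, gives way in none, and the call is too close in 15; this pair was itself counted.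

If the pair is a new one of this class, the difference at B3LYP-D3(BJ)/def2-SVP serves as the estimate at B3LYP-D3(BJ)/def2-TZVP, to within 0.6 kcal/mol eight times out of ten; the lower member stays the lower in 117 of 132 pairs that can be ranked; one reaction energy alone shifts by 10.9 kcal/mol in the median, at least double the 0.2 kcal/mol of a difference; the 0.6 kcal/mol reflects how the differences scatter, not how accurate either level is.

Carried over unchanged, this pair's difference would be off by 0.2 kcal/mol, within the 0.6 kcal/mol allowed; and the 4-chlorophenyl member keeps the lower reaction energy from B3LYP-D3(BJ)/def2-SVP to B3LYP-D3(BJ)/def2-TZVP.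

How often such an estimate holds was counted on some computed cases of the class; for further cases it may hold less often.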